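`[Rh+2:5]<-1<-2<-3<-4(<-[n:4]5c(nccc5-c5ccc(c(OC6CCCC6)[cH:3]5)OC)N(C)C)(<-[cH]5[cH]1[cH-]2[cH]3[cH]45)[O:1]C(=[O:2])C`

Next to the metal sit a carbon ring, the pyrimidine nitrogen N4 and the carboxylate oxygen O1, with O2 as the other oxygen of that carboxylate. The step is drawn here: `[Rh+2:5]<-1<-2<-3<-4(<-[n:4]5c(nccc5-c5ccc(c(OC6CCCC6)[cH:3]5)OC)N(C)C)(<-[cH]5[cH]1[cH-]2[cH]3[cH]45)[O:1]C(=[O:2])C>>[Rh+2:5]<-1<-2<-3<-45(<-[cH]6[cH-]4[cH]3[cH]1[cH]26)(<-[O:1]=C([OH:2])C)<-[n:4]1c(ccnc1N(C)C)-c1[c:3]5c(OC2CCCC2)c(cc1)OC`. An arrow in the drawing shows a ligand atom that lends electrons to the metal, and neighbouring carbons with arrows are held side-on as one unit. Behind the coordinates and energies stands OrbMol v2, which is a neural network potential. At the start Rh5 bears cyclopentadienyl and acetate. The step is a metalation of an aromatic carbon by rhodium, with the proton passed to a bound carboxylate. By the drawing, Rh5-C3 and H3-O2 form, and C3-H3 breaks. The pyrimidine carries a dimethylamino group on the carbon at one side of N4 and an aryl ring on the carbon at the other side. That aryl ring bears a methoxy group and a cyclopentyloxy group, and C3, which carries H3, lies between the carbon bearing the cyclopentyloxy group and the carbon bonded to the pyrimidine. In the end structure a new ring runs through Rh5, N4, the pyrimidine carbon, the aryl carbon bonded to it, and C3, and the acetate has become acetic acid, held through O1. The whole is a cation with one charge, treated without a counterion. At the start C3 is within reach of Rh5, a contact that is not drawn.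

How far does C3 travel toward Rh5 along the path? Rh5-C3 moves from 2.39 Å through 2.18 Å at the transition state to 2.02 Å. At the transition state, does H3 still belong to C3, or already to O2? C3-H3 is 1.08 Å in the first minimum and 1.24 Å at the transition state. H3-O2 is 1.45 Å in the transition structure and 0.98 Å in the second minimum. Does H3 cross on a straight line between C3 and O2? The angle C3-H3-O2 is 165° at the saddle point. Do N4 and O1 stay on the metal meanwhile? In the first minimum Rh5-N4 is 2.15 Å, at the saddle point 2.15 Å, in the second minimum 2.13 Å. Rh5-O1 passes from 2.04 Å through 2.09 Å in the transition state to 2.16 Å. What angles does C3 take up at the metal? The angle O1-Rh5-C3 is 97° at the transition state; at the transition state the angle N4-Rh5-C3 is 79°, in the second minimum 80°.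

How large is the barrier, and how far downhill does the step run? OrbMol v2 imitates ωB97M-V/def2-TZVPD; a small network trained at this level on like steps corrected its electronic energies. The start is the form with one carboxylate arm free, and the cost of getting there from the chelate is left out. The zero is the starting form, in gas-phase electronic energy. The path crosses a saddle point 4.3 kcal/mol above the start. The path began from a single initial conformer. The end lies 17.3 kcal/mol below the start, which leaves 21.6 kcal/mol for the reverse step. Zero-point energy is left out of the electronic energies, and a hydrogen moves in this step. Just this one step of the cycle was computed.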